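`N#CC[N:4]=[N+:5]=[N-:3].Fc1cc(F)cc(C[C:6]#[CH:7])c1`

On the azide side of this step, a cyanomethyl group sits on N4. N5 stands between N4 and N3 and bears the formal positive charge, and N3 at the open end of the nitrogen chain bears the formal negative charge. On the alkyne side, C7 is the terminal carbon and carries a hydrogen, while C6 carries a methylene group, and that methylene group is joined to a phenyl ring with two fluorine atoms.

The step as drawn is `N#CC[N:4]=[N+:5]=[N-:3].Fc1cc(F)cc(C[C:6]#[CH:7])c1>>N#CC[n:4]1[n:5][n:3][c:6](Cc2cc(F)cc(F)c2)[cH:7]1`.

As drawn, from left to right, this step is a 1,3-dipolar cycloaddition of an azide to an alkyne.

Reading the two sides against each other, N4-C7 forms and N3-C6 forms. These two new bonds link the ends of the azide to the two carbons of the alkyne, so a ring closes. The drawn product holds a ring of five atoms, three nitrogens and two carbons. The cyanomethyl group stays on N4, C7 keeps its hydrogen, and C6 keeps its methylene group with the fluorine-bearing phenyl ring.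

What the drawing leaves open lies on the path: the distances between the reacting atoms, the height of the barrier and the place of the transition state.

Here the level is B3LYP-D3(BJ)/def2-SVP in the gas phase, energies are told in electronic energy and a barrier is measured from the complex of the two partners, save where something else is named. Throughout, by bond order is meant the Wiberg bond order in the IAO basis. The path runs in one stage.

Which distances stand between N4 and C7, and between N3 and C6, at the start of the stretch in which the bonds change? At 1% of the stretch of the path in which the bonds change, the electronic energy at B3LYP-D3(BJ)/def2-SVP in the gas phase is 14.7 kcal/mol above the complex of the two partners, with N4-C7 at 2.49 Å (bond order 0.07), N3-C6 at 2.54 Å (0.06).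

How high is the barrier of this step? The calculation gives a barrier of 20.3 kcal/mol above the complex of the two partners, in electronic energy at B3LYP-D3(BJ)/def2-SVP in the gas phase. Beside it stands a barrier of 24.2 kcal/mol above the complex of the two partners, in electronic energy at ωB97M-V/def2-TZVP//B3LYP-D3(BJ)/def2-SVP in the gas phase.

Where does the transition state lie? The transition state lies at 29% of the stretch of the path in which the bonds change.

How far have the two forming bonds come at that place? At the transition state the two forming bonds stand, on average, at 22% of their change in bond order; under 40% counts as early and over 60% as late, so it is early; the per cent of the stretch measures something else, the place on the way.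

The atoms to look at there are once more N4 with C7 and N3 with C6. At 29% of the stretch of the path in which the bonds change, the electronic energy at B3LYP-D3(BJ)/def2-SVP in the gas phase is 20.3 kcal/mol above the complex of the two partners, with N4-C7 at 2.21 Å (bond order 0.27), N3-C6 at 2.19 Å (0.29).

The point at 29% of that stretch is not the path's end: its energy stands 88.3 kcal/mol above the minimum at the product end of the path. The step as drawn comes with a reaction energy that comes to -68.0 kcal/mol between the minima at the two ends of the path, in electronic energy at B3LYP-D3(BJ)/def2-SVP in the gas phase.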